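Reading the groups on and next to the reacting atoms straight off the drawing: `C[C:7]1=[C:2](CC#N)[C@H:8]2CC[C@@H:5]1[C:1]2=[O:6]>>C[C:7]1=[CH:5]CC[CH:8]=[C:2]1CC#N.[C-:1]#[O+:6]`. As drawn, from left to right, this step is a cheletropic loss of carbon monoxide from a cyclic ketone to a diene. The reactant is a bicyclic ketone. Its carbonyl carbon C1, double-bonded to O6, forms a one-atom bridge between C8 and C5. C8 and C5 each carry one hydrogen and one methylene of a two-carbon bridge, and both are drawn as stereocentres. The third link between them runs through the double bond joining C2 and C7. C2, next to C8, bears a cyanomethyl group; C7, next to C5, bears a methyl group. C8-C1 and C5-C1 break, and C1 departs with O6 as carbon monoxide, drawn with a triple bond, a formal minus charge on C1 and a formal plus charge on O6. C8-C2 rises to a double bond, C7-C5 rises to a double bond, and C2-C7 drops to a single bond. The diene is a six-membered carbocycle, and C8 and C5 are no longer stereocentres in it.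

One level serves throughout, B3LYP-D3(BJ)/def2-SVP, and the energies are electronic; a solvent model enters by single points alone, on the geometries optimised in the gas phase; barriers are heights above the reactant at its lowest located minimum. From a conductor-like polarizable continuum model of acetonitrile to the SMD (solvation model based on density) continuum model of acetonitrile this step's barrier goes from 38.1 kcal/mol to 39.1 kcal/mol: a change of +1.0 kcal/mol. With 453 steps of this class counted, the median of the shifts is +1.3 kcal/mol, and +1.0 kcal/mol to +2.1 kcal/mol is the span of eight in ten; this step is one of the counted; it lies at the lower edge of that span. Turning to a further step of this class, the estimate of the barrier in the SMD model of acetonitrile is the value in the conductor-like model of acetonitrile plus 1.3 kcal/mol, plus or minus 0.8 kcal/mol, the farthest that the span runs from its median; the margin tells how well the one model's barrier can stand in for the other's, nothing on either model's accuracy; with 0.8 kcal/mol of margin on 1.3 kcal/mol, eight cases of ten share the sign of the shift, while its size runs from +1.0 kcal/mol to +2.1 kcal/mol. Worked through for this step, 38.1 kcal/mol plus 1.3 kcal/mol equals 39.4 kcal/mol; in the SMD model of acetonitrile the calculation finds 39.1 kcal/mol; the two lie 0.3 kcal/mol apart, inside the margin; had nothing been added, 1.0 kcal/mol would lie between the two.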